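Which bonds are made and which are broken in `C[C@H:7](C1CCCC1)[C:8](=O)[N:6]=[N+:3]=[N-:4]>>C[C@H:7](C1CCCC1)[N:6]=[C:8]=O.[N:3]#[N:4]`? C7-N6 has to form. C7-C8 has to break. N6-N3 has to break. That makes one new bond and two lost ones. The step drawn here, read from left to right, is a Curtius rearrangement.

I read the reactant `C[C@@H:7]([C:8](=O)[N:6]=[N+:3]=[N-:4])C1CCCC1` atom by atom. C7 carries a methyl group, a hydrogen, a cyclopentyl ring and the carbonyl carbon C8. C8 carries its oxygen and N6. N6 starts the azide chain, which runs on through N3 to N4. N3 bears the formal plus charge and N4 the formal minus.

Now the product side. In `C[C@@H:7]([N:6]=[C:8]=O)C1CCCC1`, C7 is joined to N6, and N6 is joined to C8, which keeps its oxygen. So C7 swaps a carbon partner for a nitrogen partner and keeps its other three substituents. C8-N6 rises to a double bond. N3 and N4 leave as `N#N`.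

That settles what changes. Timing comes next, and I need a yardstick for it: bond orders are Wiberg bond orders in the IAO basis.

Do N6-N3, C7-C8 and C7-N6 change together or one after the other? Along the path N6-N3 changes before C7-N6, and along the path C7-C8 lags behind N6-N3. Along the path the bonds change in one stage.

At what point of the path is each bond half changed? N6-N3 is half changed at 16% of the stretch of the path in which the bonds change, C7-C8 is half changed at 43% of that stretch, and C7-N6 is half changed at 53% of that stretch.

I note that and turn to the energy. Unless something else is named, an energy here is an electronic energy at B3LYP-D3(BJ)/def2-SVP in the gas phase, and a barrier is counted from the minimum at the reactant end of the path.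

Where does the transition state lie? The transition state lies at 23% of the stretch of the path in which the bonds change.

How high does it stand? I take a barrier in electronic energy above the minimum at the reactant end of the path at B3LYP-D3(BJ)/def2-SVP in the gas phase that comes to 33.6 kcal/mol. Beside it I set a barrier in electronic energy above the minimum at the reactant end of the path at ωB97M-V/def2-TZVP//B3LYP-D3(BJ)/def2-SVP in the gas phase that comes to 25.8 kcal/mol.

How do the bonds compare at that saddle point? At the transition state, N6-N3 is further along than C7-N6, and at the transition state, C7-C8 is less advanced than N6-N3.

How far have the three bonds come there? The three forming and breaking bonds have made 34% of their change in bond order at the transition state, on average: by that measure (under 40% early, over 60% late) it is early; where it lies on the way, in per cent of the stretch, is another measure.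

Now I walk on along the path. I keep my eye on C7, the atom that swaps partners, and on N6-N3. 51% into the stretch of the path in which the bonds change, the electronic energy at B3LYP-D3(BJ)/def2-SVP in the gas phase stands at 15.2 kcal/mol above the minimum at the reactant end of the path; C7-N6 is 1.96 Å long (bond order 0.47), C7-C8 is 1.82 Å long (0.36), N6-N3 is 2.24 Å long (0.05).

I stay with C7-N6, C7-C8 and N6-N3 and check them once more. 97% into that stretch the energy stands at -27.5 kcal/mol; C7-N6 is 1.52 Å long (bond order 0.86), C7-C8 is 2.14 Å long (0.06), N6-N3 is 2.77 Å long (0.01).

At 97% of that stretch the path is not yet at its end: the energy there lies 20.1 kcal/mol above the minimum at the product end of the path. The calculation gives a reaction energy of -47.6 kcal/mol in electronic energy between the minima at the two ends of the path at B3LYP-D3(BJ)/def2-SVP in the gas phase. With the geometries unchanged, a better level, ωB97M-V/def2-TZVP, gives this step a reaction energy of -55.5 kcal/mol.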